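`C1CC1[CH2:3][OH:6].CC/[CH:2]=[N:4]/C`

The bonds at issue are H3-C3, O6-H6, H3-C2 and H6-N4, each with its heavy atom labelled in the reaction as drawn: `C1CC1[CH2:3][OH:6].CC/[CH:2]=[N:4]/C>>C1CC1[CH:3]=[O:6].CC[CH2:2][NH:4]C`. As drawn, from left to right, this step is an uncatalysed transfer of two hydrogens from an alcohol to an imine.

Two molecules stand on the left. The alcohol `[OH:6][CH2:3]C1CC1` has C3 bonded to a three-membered carbon ring, to the oxygen O6 and to two hydrogens, one of them H3; H6 is bonded to O6. The imine `CC/[CH:2]=[N:4]/C` has C2 bonded to an ethyl group and one hydrogen and joined by a double bond to N4, which carries a methyl group. Two molecules stand on the right as well. The aldehyde `[O:6]=[CH:3]C1CC1` has C3 bonded to the ring and to one hydrogen and joined by a double bond to O6. The amine `CC[CH2:2][NH:4]C` has N4 bonded to the methyl group, to the former H6 and to C2, and C2 carries the ethyl group, its original hydrogen and the former H3. H3 passes from C3 to C2: H3-C3 breaks and H3-C2 forms. H6 passes from O6 to N4: O6-H6 breaks and H6-N4 forms. C3-O6 rises to a double bond. C2-N4 drops to a single bond.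

The geometries come from B3LYP-D3(BJ)/def2-SVP and stay the same at both levels; by reaction energy is meant the difference between the separate, relaxed molecules of the two sides; the comparison is of electronic energies in the gas phase. At B3LYP-D3(BJ)/def2-SVP this step's reaction energy is -7.7 kcal/mol; at B3LYP-D3(BJ)/def2-TZVP it is -5.7 kcal/mol, a shift of +2.0 kcal/mol. For this class (168 counted steps), shifts run from +1.2 kcal/mol to +3.2 kcal/mol in eight cases of ten, with a median of +2.1 kcal/mol; this step, one of those counted, lies inside that span. For a further step in this class, the estimate of the reaction energy at B3LYP-D3(BJ)/def2-TZVP is the value at B3LYP-D3(BJ)/def2-SVP plus 2.1 kcal/mol; 1.1 kcal/mol is the margin, as far as that span reaches from the median; such a margin covers the move from one level to the other and says nothing of the error left at the second. Worked on this step, -7.7 kcal/mol plus 2.1 kcal/mol makes -5.6 kcal/mol; the value computed at B3LYP-D3(BJ)/def2-TZVP is -5.7 kcal/mol; the two values lie 0.1 kcal/mol apart, inside the margin.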